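Student: In `C[c:2]1ccn([CH3:8])[n:5]1`, how does a hydrogen of the methyl group on nitrogen get over to the neighbouring ring nitrogen, and what does that cost?

Tutor: Start with the bonds. C8-H8 breaks, and N5-H8 forms. Those are the two changes that the drawn structures show. With labels the reactant is `C[c:2]1ccn([CH3:8])[n:5]1` and the product is `C[c:2]1cc[n+]([CH2-:8])[nH:5]1`. C8 is the carbon of the methyl group on nitrogen, and H8 is one of its hydrogens. N5 is the other ring nitrogen, the direct neighbour of the nitrogen that carries C8. In the reactant N5 carries no hydrogen. In the product it holds H8, C8 is drawn with a negative charge, and the nitrogen bonded to C8 is drawn with a positive one. The molecule as a whole stays neutral.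

Now count the atoms that take part. H8 travels from C8 to N5, and those two are linked through a single nitrogen, so the reacting atoms close a ring of four atoms at the transition state.

That leaves questions which the drawing cannot settle. Does H8 let go of C8 and bind to N5 in one motion, or does one change run ahead of the other? Where does H8 stand between its two partners on the way up, and where on the way down? How high is the top?

Two conventions come before any value. For the bonds, bond orders are Wiberg bond orders in the IAO basis. For the heights, energies are given in electronic energy at B3LYP-D3(BJ)/def2-SVP in the gas phase, unless something else is named, and a barrier is counted from the minimum at the reactant end of the path.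

Follow H8 from the reactant end, and watch its distance to each partner. The calculation finds that at 26% of the stretch of the path in which the bonds change the electronic energy at B3LYP-D3(BJ)/def2-SVP in the gas phase is 62.6 kcal/mol above the minimum at the reactant end of the path, with N5-H8 at 1.34 Å (bond order 0.37), C8-H8 at 1.55 Å (0.56).

As for the sequence of the two changes, along the path C8-H8 and N5-H8 change together.

Next comes the top of the path. How high is it? The calculation gives a 69.0 kcal/mol barrier in electronic energy above the minimum at the reactant end of the path at B3LYP-D3(BJ)/def2-SVP in the gas phase. On the same geometries the second method gives a 69.9 kcal/mol barrier in electronic energy above the minimum at the reactant end of the path at ωB97M-V/def2-TZVP//B3LYP-D3(BJ)/def2-SVP in the gas phase.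

Student: And once the top is passed, is H8 already settled on N5?

Tutor: Look at the same two distances again on the product side, and at what remains of the bond order to C8. The calculation finds that at 52% of the stretch of the path in which the bonds change the electronic energy at B3LYP-D3(BJ)/def2-SVP in the gas phase is 65.8 kcal/mol above the minimum at the reactant end of the path, with N5-H8 at 1.04 Å (bond order 0.77), C8-H8 at 2.08 Å (0.11).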